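The question is how high the barrier of the step `C[C:9](=[O:5])[CH:1]=[C:10]=[O:4].FC(F)(F)[C:3]#[CH:6]>>C[c:9]1[o:5][cH:6][c:3](C(F)(F)F)[c:10](=[O:4])[cH:1]1` stands and what its transition state looks like.

A forecaster could see the structures, the bonds that change, the level, the medium and what was asked; it could see no number of the calculation. As drawn, from left to right, this step is a [4+2] cycloaddition of an alpha-oxoketene with an alkyne to a 4H-pyran-4-one. Partner A is `C[C:9](=[O:5])[CH:1]=[C:10]=[O:4]`, which bears C1, O4, O5, C9 and C10, and partner B is `[CH:6]#[C:3]C(F)(F)F`, which bears C3 and C6. In partner A the chain runs from O5 through C9 and C1 to C10, with a methyl group on C9 and O4 on C10. In partner B the trifluoromethyl group stands on C3, and C6 is the terminal carbon of the triple bond. Two bonds form, O5-C6 and C10-C3, and no bond breaks as drawn. The drawn product holds a ring of six atoms. In that ring the methyl group stays on C9, the trifluoromethyl group stays on C3, and O4 remains on C10 as the carbonyl oxygen.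

The forecaster judged that this alkyne would be a sluggish partner, deactivated further by the trifluoromethyl group. It thought partner A quite reactive, and it reasoned that the two effects combined would fix its figure for the barrier. The forecaster reasoned that C10 was the most electrophilic site of partner A and that its attack would be the leading event. It expected a clearly asynchronous transition state because one partner had a strongly electrophilic center and the other only a modestly polarized triple bond. It pictured C10-C3 as the shorter contact, and it expected O5-C6 to stay long and close later. The forecaster reasoned that a strongly exothermic step should have a transition state that was not late. It pictured one bond leading and the other beginning, and it concluded that the transition state would be central.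

Turning to energies, unless something else is named, an energy here is an electronic energy at M06-2X/def2-TZVP on geometries from B3LYP-D3(BJ)/def2-SVP in the gas phase, and a barrier is counted from the separated molecules. Between the two ends of the step lies a -62.4 kcal/mol reaction energy in electronic energy between the separate, relaxed molecules of the two sides at M06-2X/def2-TZVP//B3LYP-D3(BJ)/def2-SVP in the gas phase. For the climb to the saddle point, the calculation holds a 13.8 kcal/mol barrier in electronic energy above the separated molecules at B3LYP-D3(BJ)/def2-SVP in the gas phase. The figure at the energy level of this answer is a 22.7 kcal/mol barrier in electronic energy above the separated molecules at M06-2X/def2-TZVP//B3LYP-D3(BJ)/def2-SVP in the gas phase. The blind forecast of 28.0 kcal/mol for the barrier in electronic energy above the separated molecules at M06-2X/def2-TZVP//B3LYP-D3(BJ)/def2-SVP in the gas phase was 5.3 kcal/mol too high.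

Next comes the geometry of the saddle point, which has a single imaginary frequency of 419i cm-1, and the path runs in one stage. The bond from the oxygen of the chain to the terminal alkyne carbon comes first. The product has O5-C6 measuring 1.34 Å at the product end of the path, and the optimised saddle point has O5-C6 measuring 2.07 Å at the transition state. The forecast of 2.50 Å for O5-C6 was 0.43 Å too long. The bond from the ketene carbon to the substituted alkyne carbon is the second contact to read. In the product there is C10-C3 measuring 1.48 Å at the product end of the path, and the saddle point has C10-C3 measuring 2.24 Å at the transition state. The forecast of 2.05 Å for C10-C3 was 0.19 Å too short.

What does it cost to bring the two molecules into these shapes? The electronic distortion energy of partner A at B3LYP-D3(BJ)/def2-SVP in the gas phase, 12.0 kcal/mol, and that of partner B, 11.7 kcal/mol, are about the same. Against that cost the computed structure sets an electronic interaction energy of -10.0 kcal/mol between the two distorted partners at the transition state at B3LYP-D3(BJ)/def2-SVP in the gas phase.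

There remains the question of how far the bonds have come, and for this by bond order is meant the Wiberg bond order in the IAO basis, by charge the IAO charge, at B3LYP-D3(BJ)/def2-SVP. Within the chain of partner A the saddle point shows a bond order of 1.23 for C9-C1 at the transition state, a bond order of 1.58 for O5-C9 and a bond order of 1.44 for C1-C10. The triple bond of partner B has a bond order of 2.48 for C6-C3, and the ketene end of partner A has a bond order of 2.04 for C10-O4. For the two new bonds, the bond order of O5-C6 at the transition state, 0.26, and that of C10-C3, 0.24, are about the same. The saddle point is thus less asynchronous than forecast, and the guess that C10-C3 would lead as the shorter contact does not hold. Measured against the whole path, the two forming bonds have made 23% of their change in bond order on average at the transition state. Concerning the position of the saddle point on the path, the blind forecast that the transition state would be central does not hold: the saddle point is early.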